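The bonds that have to be made and broken are read from the reaction as drawn: `COC[C@@H]1[C@H](C(=O)OC)[C@@H:8]2[N:5]=[N:2][C@@:4]1(C)[N:7]=[N:1]2>>COC[C@@H]1[C@H](C(=O)OC)[CH:8]=[N:5][N:2]=[C:4]1C.[N:1]#[N:7]`. The step drawn here, read from left to right, is a retro-Diels-Alder loss of dinitrogen from the bicyclic adduct of an azine and an alkene.

On the left stands one molecule, a bicycle with C4 and C8 as its bridgeheads and three bridges of two atoms each between them. N2 and N5 form one bridge, with a double bond between them. N1 and N7 form another, also joined by a double bond. Two ring carbons form the third. C4 is bonded to N2, N7, a methyl group and the bridge carbon that bears the methoxymethyl group. C8 is bonded to N5, N1, a hydrogen and the bridge carbon that bears the methyl ester group.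

On the right stand two molecules. One is dinitrogen, made of N1 and N7 alone. The other is a six-membered ring of C4, N2, N5, C8 and the two carbons of the former carbon bridge.

The bonds that break are C4-N7 and N1-C8. The drawing shows no new connection between atoms that were unconnected on the left. N7-N1 rises from a double to a triple bond. In the ring, C4-N2 rises to a double bond, C8-N5 rises to a double bond, and N5-N2 drops to a single bond. Both bridgeheads are stereocentres as drawn on the left. On the right, C4 and C8 are each bonded to three atoms.

Both levels are run on one set of geometries, from B3LYP-D3(BJ)/def2-SVP; by reaction energy is meant the difference between the separate, relaxed molecules of the two sides; the energies are electronic, in the gas phase. For this step the calculation gives a reaction energy of -40.9 kcal/mol at M06-2X/def2-TZVP and of -38.7 kcal/mol at ωB97M-V/def2-TZVP, a shift of +2.2 kcal/mol. In this class, with 538 steps counted, the same change of level shifts the reaction energy by +2.1 kcal/mol in the median, by +1.8 kcal/mol to +2.5 kcal/mol in eight of ten; among those counted, this step lies inside that span. As to a further step of the class, the reaction energy at ωB97M-V/def2-TZVP is estimated as the one at M06-2X/def2-TZVP plus 2.1 kcal/mol, usually to within 0.4 kcal/mol (how far the span above reaches from its median); what the margin covers is the shift's spread among the counted steps, not the error of either level. On this step: -40.9 kcal/mol plus 2.1 kcal/mol gives -38.8 kcal/mol, against -38.7 kcal/mol at ωB97M-V/def2-TZVP, 0.1 kcal/mol away, inside the margin.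

How often such an estimate holds was counted on some computed cases of the class; for further cases it may hold less often.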